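The bonds to be made in `ClC=[C:6]=[O:1].O=[C:8]=[CH:9]C(F)(F)F>>O=[C:8]1[O:1]/[C:6](=C/Cl)[C@H:9]1C(F)(F)F` are C9-C6 and C8-O1, and none has to be broken outright. The step drawn here, read from left to right, is a [2+2] cycloaddition of two ketenes to a 4-alkylidene beta-lactone (the diketene type). The molecule `[O:1]=[C:6]=CCl` is a ketene whose central carbon, C6, is doubly bonded to O1 and to a terminal carbon that carries a chlorine atom and a hydrogen. The molecule `O=[C:8]=[CH:9]C(F)(F)F` is also a ketene: its central carbon, C8, is doubly bonded to an oxygen and to C9, and C9 carries a hydrogen and a trifluoromethyl group. The chlorine-bearing ketene offers its carbon-oxygen double bond, C6-O1, and the other ketene offers its carbon-carbon double bond, C9-C8. The new bond C9-C6 joins the substituted terminal carbon of the trifluoromethyl ketene to the central carbon of the chlorine-bearing ketene. The new bond C8-O1 joins the central carbon of the trifluoromethyl ketene to the oxygen of the chlorine-bearing ketene. C9-C8 drops to a single bond, and C6-O1 drops to a single bond. The oxygen on C8 and the chlorine-bearing carbon on C6 each keep their double bond. The product `O=[C:8]1[O:1]/[C:6](=C/Cl)[C@H:9]1C(F)(F)F` has a new four-membered ring of C8, O1, C6 and C9: C8 now bears a carbonyl oxygen, C6 an exocyclic double bond to the chlorine-bearing carbon, and C9, drawn as a stereocentre, its hydrogen and its trifluoromethyl group. Counted from the separated molecules; in this class two molecules meet at the saddle point; all at B3LYP-D3(BJ)/def2-SVP in the gas phase, the geometries and harmonic frequencies too. The energy that vibrations keep at absolute zero, the zero-point energy, differs between starting point and saddle point: that difference is added. A correction of +1.2 kcal/mol leads from 20.7 kcal/mol in electronic energy to 21.9 kcal/mol with zero-point energy. In the 272 reactions counted for this class the median correction is +1.3 kcal/mol, four in five from +0.8 kcal/mol to +1.9 kcal/mol. Adding 1.3 kcal/mol to the electronic barrier of each of these reactions gave the one with zero-point energy to within 0.6 kcal/mol in at least four cases in five: the margin to keep. 20.7 kcal/mol plus 1.3 kcal/mol makes 22.0 kcal/mol; computed: 21.9 kcal/mol; the gap, 0.1 kcal/mol, lies inside the margin.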